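The bonds to be made and broken can be read from the labelled reaction `COC[C:9]#[N+:1][N-:4][C:7](C)=[CH2:3]>>COC[C:9]1=[N:1][N:4]=[C:7](C)[CH2:3]1`. One new bond, C9-C3, forms, and no bond is drawn as breaking outright. C7-C3 drops to a single bond, and N4-C7 rises to a double bond. C9-N1 is a triple bond in the reactant and a double bond in the product. In the reactant, C9 carries the methoxymethyl group and N1 bears the positive formal charge. N4 bears the negative formal charge and links N1 to C7, which carries a methyl group and the methylene end C3. C9 and C3 thus stand at the two ends of a chain of five atoms, so joining them closes a ring. The drawn product holds a five-membered ring with two adjacent nitrogen atoms and no formal charges.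

The step drawn here, read from left to right, is a 1,5-electrocyclisation of an N-vinyl nitrile imine.

How high is the saddle point on the way to this ring, and from which zero is its height counted? How far does that number move when the same structures are treated at other levels? Throughout, unless something else is named, an energy here is an electronic energy at ωB97M-V/def2-TZVP on geometries from B3LYP-D3(BJ)/def2-SVP in the gas phase and a barrier is counted from the reactant at its lowest located minimum. For this step, the calculation finds a barrier of 13.4 kcal/mol at ωB97M-V/def2-TZVP//B3LYP-D3(BJ)/def2-SVP in the gas phase, in electronic energy, above the reactant at its lowest located minimum.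

The step starts from one molecule, so no complex of two partners enters the count. The minimum at the reactant end of the path is a starting point of its own, and from there the step has a barrier of 13.4 kcal/mol at ωB97M-V/def2-TZVP//B3LYP-D3(BJ)/def2-SVP in the gas phase, in electronic energy, above the minimum at the reactant end of the path.

The level of theory comes next. Keeping the structures of the saddle point and of the minima on both sides as B3LYP-D3(BJ)/def2-SVP gave them, the barrier in electronic energy above the reactant at its lowest located minimum in the gas phase is 16.3 kcal/mol at B3LYP-D3(BJ)/def2-SVP, 15.7 kcal/mol at B3LYP/6-31G(d), 15.1 kcal/mol at PBE0-D3(BJ)/def2-TZVP, 15.0 kcal/mol at ωB97X-D/6-311+G(d,p) and 13.4 kcal/mol at ωB97M-V/def2-TZVP. Each value can also be set against the level that supplied the geometries. In the case of the smaller basis, going from B3LYP-D3(BJ)/def2-SVP to B3LYP/6-31G(d)//B3LYP-D3(BJ)/def2-SVP, in electronic energy in the gas phase, moves the barrier, counted from the reactant at its lowest located minimum, by 0.6 kcal/mol: the two values count as about the same (this shift includes the effect of dropping the dispersion correction). A second comparison runs as follows: going from B3LYP-D3(BJ)/def2-SVP to PBE0-D3(BJ)/def2-TZVP//B3LYP-D3(BJ)/def2-SVP, in electronic energy in the gas phase, lowers the barrier, counted from the reactant at its lowest located minimum, by 1.2 kcal/mol. In a third comparison, going from B3LYP-D3(BJ)/def2-SVP to ωB97X-D/6-311+G(d,p)//B3LYP-D3(BJ)/def2-SVP, in electronic energy in the gas phase, lowers the barrier, counted from the reactant at its lowest located minimum, by 1.3 kcal/mol.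

Where does the path end, once the ring has closed? The step has a reaction energy of -39.8 kcal/mol at B3LYP-D3(BJ)/def2-SVP in the gas phase, in electronic energy, between the minima at the two ends of the path. The same step has a reaction energy of -51.0 kcal/mol at ωB97M-V/def2-TZVP//B3LYP-D3(BJ)/def2-SVP in the gas phase, in electronic energy, between the minima at the two ends of the path.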